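`C[C@@H:3]1[CH:6]=[C:7](c2cccc([N+](=O)[O-])c2)[CH2:2][C:1]1=[O:5]`

Which bonds have to be made and broken, starting from C1, in `C[C@@H:3]1[CH:6]=[C:7](c2cccc([N+](=O)[O-])c2)[CH2:2][C:1]1=[O:5]>>C/[CH:3]=[CH:6]\[C:7](c1cccc([N+](=O)[O-])c1)=[CH2:2].[C-:1]#[O+:5]`? The step drawn here, read from left to right, is a cheletropic loss of carbon monoxide from a cyclic ketone to a diene.

Take the reactant, `C[C@@H:3]1[CH:6]=[C:7](c2cccc([N+](=O)[O-])c2)[CH2:2][C:1]1=[O:5]`: a five-membered ring of C1, C3, C6, C7 and C2. C1 is the carbonyl carbon, double-bonded to O5 and flanked by C3 and C2. What sits on C3? A methyl group and one hydrogen, and the drawing gives this carbon a defined configuration. C2 is a methylene carbon with two hydrogens. C6 carries one hydrogen and is double-bonded to C7, and C7 carries a phenyl ring with a nitro group meta to the point of attachment.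

Now the changes. C3-C1 breaks and C2-C1 breaks: two bonds, both at the carbonyl carbon. Does any bond join atoms that stand apart in the reactant? None does. C1 and O5 leave as carbon monoxide, `[C-:1]#[O+:5]`, where C1-O5 rises to a triple bond, with a formal negative charge on C1 and a formal positive charge on O5. What remains is the open chain `[CH2:2]=[C:7](/[CH:6]=[CH:3]\C)c1cccc([N+](=O)[O-])c1`. C3-C6 rises to a double bond, C7-C2 rises to a double bond, and C6-C7 drops to a single bond. C2 is now a terminal methylene, and C3 is an alkene carbon bearing the methyl group, drawn cis to C7 across C3-C6.

Barriers are told in electronic energy, at B3LYP-D3(BJ)/def2-SVP; no structure was relaxed in a solvent model: each such model acts on the gas-phase geometries as they are; barriers are heights above the reactant at its lowest located minimum. In the gas phase this step's barrier is 57.7 kcal/mol; in a conductor-like polarizable continuum model of toluene it is 59.0 kcal/mol: a change of +1.3 kcal/mol. With 453 steps of this class counted, the shifts centre on a median of +1.1 kcal/mol, with eight of ten inside +0.6 kcal/mol to +1.4 kcal/mol; this step is one of the counted; it lies within that span. Turning to a further step of this class, the barrier in the gas phase plus 1.1 kcal/mol serves as the estimate of the one in the conductor-like model of toluene; that estimate has a margin of 0.5 kcal/mol, the span's greatest distance from the median; such a margin leaves the continuum model's own error aside. Carried out on this step, the rule gives 57.7 kcal/mol plus 1.1 kcal/mol, that is 58.8 kcal/mol; the barrier computed in the conductor-like model of toluene is 59.0 kcal/mol, so that 0.2 kcal/mol lies between the two, inside the margin; without the 1.1 kcal/mol of the rule the gap is 1.3 kcal/mol.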